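The reaction as drawn is `COC(=O)O[C@H]1C[C@@H:6]2[N:4]=[N:3][C@@:5]1(C)[N:9]=[N:1]2>>COC(=O)O[C@H]1C[CH:6]=[N:4][N:3]=[C:5]1C.[N:1]#[N:9]`; on its left side, C5 carries a methyl group and C6 a hydrogen. The ring carbon joined to C5 bears a hydrogen and a methyl carbonate group, attached through its oxygen, and a methylene group links that carbon to C6. The step drawn here, read from left to right, is a retro-Diels-Alder loss of dinitrogen from the bicyclic adduct of an azine and an alkene.

The reactant has C5 and C6 as its bridgeheads, and three bridges of two atoms each run between them: N3-N4, N9-N1 and the two-carbon bridge with the carbonate group. Any two bridges make a six-membered ring with the bridgeheads, so the drawn molecule holds three such rings. Both nitrogen bridges are drawn with a nitrogen-nitrogen double bond. At C5 the nitrogen neighbours are N3 and N9, and at C6 they are N4 and N1. No atom in the drawing bears a formal charge, on either side of the arrow.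

Two bonds break, C5-N9 and N1-C6, and these are the two bonds that tie the N9-N1 bridge to the bridgeheads. That bridge departs as dinitrogen, in which N9-N1 is a triple bond. No bond forms between atoms that were unbonded in the reactant. The other product is a single six-membered ring, in which C5-N3 and C6-N4 are new double bonds and N4-N3 is a single bond between them. C5 now bears its methyl group and C6 its hydrogen, each on a trigonal carbon. C5 and C6 are stereocentres on the left side of the arrow, and on the right side the carbon with the carbonate group is the one stereocentre left.

Both barriers count from the reactant at its lowest located minimum, at B3LYP-D3(BJ)/def2-SVP, with geometries and harmonic frequencies of that level, as an ideal gas at 298.15 K and 1 atm; in this class one molecule passes through the saddle point. The Gibbs free energy of activation is the electronic barrier plus the changes in zero-point energy and thermal enthalpy, plus the entropy term, which is minus the temperature times the change in entropy. This reaction's barrier: 8.5 kcal/mol in electronic energy, 6.4 kcal/mol in free energy; the correction is -2.1 kcal/mol. The entropy term alone comes to -0.6 kcal/mol: a single molecule keeps its translation and nearly all its rotation on the way to the saddle point. In the 214 reactions counted for this class the median correction is -2.2 kcal/mol, four in five from -2.4 kcal/mol to -1.9 kcal/mol; here it lies inside that range. Among these reactions a correction of -2.2 kcal/mol brought the electronic barrier to the one in free energy, within a margin of 0.3 kcal/mol, in at least four cases in five. Here: 6.3 kcal/mol with the median correction, 6.4 kcal/mol by the calculation: 0.1 kcal/mol apart, inside the margin.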